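`Br[c:9]1[cH:6][cH:8]o[cH:2]1.O=C(C(F)(F)F)[CH:4]=[CH2:5]`

Two carbon-carbon bonds have to be made: C8-C4 forms, and C2-C5 forms. No bond is broken outright. Inside the furan, C8-C6 drops to a single bond and C9-C2 drops to a single bond, while C6-C9 rises to a double bond. In the enone, C4-C5 drops to a single bond.

Who brings what? The furan `Br[c:9]1[cH:6][cH:8]o[cH:2]1` carries bromine on C9, and C8 and C2 are the two carbons next to the ring oxygen. The enone `O=C(C(F)(F)F)[CH:4]=[CH2:5]` has its trifluoroacetyl group on C4, with C5 as the methylene end. The product `O=C(C(F)(F)F)[C@@H:4]1[C@@H:8]2O[C@@H:2]([C:9](Br)=[CH:6]2)[CH2:5]1` is an oxygen-bridged bicycle.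

What does the saddle point look like? The reacting atoms form a ring of six atoms there; the approach is exo and the enone is s-cis. This structure and the minima on both sides were optimised at B3LYP-D3(BJ)/def2-SVP in the gas phase. Each further level named below is a single point on those geometries.

How is an energy to be read in what comes next? The convention is this: unless something else is named, an energy here is an electronic energy at B3LYP-D3(BJ)/def2-SVP in the gas phase, and a barrier is counted from the separated molecules.

What does the dispersion term do to the climb? According to the calculation, at B3LYP-D3(BJ)/def2-SVP, in electronic energy, the D3(BJ) dispersion term lowers the barrier, counted from the separated molecules, by 8.7 kcal/mol.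

What does the change to the next level with a dispersion term bring? Here, set against B3LYP-D3(BJ)/def2-SVP, PBE0-D3(BJ)/def2-TZVP//B3LYP-D3(BJ)/def2-SVP moves the barrier, counted from the separated molecules, by 0.6 kcal/mol, which counts as about the same, both in electronic energy in the gas phase.

And the remaining level? In this case, set against B3LYP-D3(BJ)/def2-SVP, ωB97M-V/def2-TZVP//B3LYP-D3(BJ)/def2-SVP raises the barrier, counted from the separated molecules, by 5.8 kcal/mol, both in electronic energy in the gas phase.

How high, then, is the barrier at each level in turn? At the geometry's own level the computed result is a barrier in electronic energy above the separated molecules at B3LYP-D3(BJ)/def2-SVP in the gas phase that comes to 7.6 kcal/mol. With the dispersion term left out, the single points yield a barrier in electronic energy above the separated molecules at B3LYP/def2-SVP//B3LYP-D3(BJ)/def2-SVP in the gas phase that comes to 16.2 kcal/mol. Next stands a barrier in electronic energy above the separated molecules at PBE0-D3(BJ)/def2-TZVP//B3LYP-D3(BJ)/def2-SVP in the gas phase that comes to 7.0 kcal/mol. The series closes with a barrier in electronic energy above the separated molecules at ωB97M-V/def2-TZVP//B3LYP-D3(BJ)/def2-SVP in the gas phase that comes to 13.3 kcal/mol.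

What is left over once both new bonds are in place? For the geometry's own level the answer is a -12.9 kcal/mol reaction energy in electronic energy between the separate, relaxed molecules of the two sides at B3LYP-D3(BJ)/def2-SVP in the gas phase. Leaving out the dispersion term gives a -4.9 kcal/mol reaction energy in electronic energy between the separate, relaxed molecules of the two sides at B3LYP/def2-SVP//B3LYP-D3(BJ)/def2-SVP in the gas phase. Then comes a -18.5 kcal/mol reaction energy in electronic energy between the separate, relaxed molecules of the two sides at PBE0-D3(BJ)/def2-TZVP//B3LYP-D3(BJ)/def2-SVP in the gas phase. The single points of the remaining level give a -16.5 kcal/mol reaction energy in electronic energy between the separate, relaxed molecules of the two sides at ωB97M-V/def2-TZVP//B3LYP-D3(BJ)/def2-SVP in the gas phase.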